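`C[C:3]1=[C:2](C(F)(F)F)[C@H:6]2CC[C@@H:7]1[C:5]2=[O:8]`

C6-C5 and C7-C5 are the two bonds that have to break in `C[C:3]1=[C:2](C(F)(F)F)[C@H:6]2CC[C@@H:7]1[C:5]2=[O:8]>>C[C:3]1=[CH:7]CC[CH:6]=[C:2]1C(F)(F)F.[C-:5]#[O+:8]`. As drawn, from left to right, this step is a cheletropic loss of carbon monoxide from a cyclic ketone to a diene. The reactant `C[C:3]1=[C:2](C(F)(F)F)[C@H:6]2CC[C@@H:7]1[C:5]2=[O:8]` is a bicyclic ketone: a six-membered carbocycle whose ring atoms C6 and C7 are linked across the ring by the carbonyl carbon C5, which carries O8. Within the six-membered ring, C2 and C3 are joined by a double bond, and a chain of two methylene groups also links C6 to C7. C2 bears the trifluoromethyl group and C3 the methyl group; C6 and C7 each carry one hydrogen. Two molecules stand on the product side. The diene `C[C:3]1=[CH:7]CC[CH:6]=[C:2]1C(F)(F)F` is a six-membered ring with C5 gone from between C6 and C7. In it, C6-C2 rises to a double bond, C3-C7 rises to a double bond, and C2-C3 drops to a single bond. The second molecule, carbon monoxide `[C-:5]#[O+:8]`, consists of C5 and O8 alone. C5-O8, a double bond in the ketone, is drawn as a triple bond here, with a formal negative charge on C5 and a formal positive charge on O8. Reaction energies are differences between the separate, relaxed molecules of the two sides; the geometries come from B3LYP-D3(BJ)/def2-SVP and stay the same at both levels; all energies are electronic energies in the gas phase. The reaction energy of this step is 11.4 kcal/mol at B3LYP-D3(BJ)/def2-SVP, 5.6 kcal/mol at B3LYP-D3(BJ)/def2-TZVP: a shift of -5.8 kcal/mol. For this class (454 counted steps), the shift has a median of -6.3 kcal/mol, eight of ten from -6.9 kcal/mol to -5.6 kcal/mol; among those counted, this step lies inside that span. With a further step of this class in hand, the reaction energy at B3LYP-D3(BJ)/def2-TZVP is estimated as the one at B3LYP-D3(BJ)/def2-SVP less 6.3 kcal/mol, give or take 0.7 kcal/mol (how far that span reaches from its median); such a margin covers the move from one level to the other and says nothing of the error left at the second. This step by the rule: 11.4 kcal/mol less 6.3 kcal/mol comes to 5.1 kcal/mol, where B3LYP-D3(BJ)/def2-TZVP gives 5.6 kcal/mol, 0.5 kcal/mol away, inside the margin.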